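The bonds that have to be made and broken are read off the labelled step `C[C@:3]12[C@@H](C(=O)C(F)(F)F)C[C@H:7]([CH:6]=[N:1]1)[N:9]=[N:8]2>>C[C:3]1=[N:1][CH:6]=[CH:7]C[C@@H]1C(=O)C(F)(F)F.[N:9]#[N:8]`. As drawn, from left to right, this step is a retro-Diels-Alder loss of dinitrogen from the bicyclic adduct of an azine and an alkene. The reactant is a neutral molecule with two bridgehead carbons, C3 and C7, joined by three bridges of two atoms each. Each pair of bridges closes a six-membered ring. One bridge is the nitrogen pair N8 and N9, joined by a double bond, with N8 attached to C3 and N9 attached to C7. A second bridge is N1 and C6, also joined by a double bond, with N1 attached to C3 and C6 attached to C7; C6 bears one hydrogen. The third bridge is saturated: a methine carbon attached to C3 and a methylene carbon attached to C7. That methine carbon carries a trifluoroacetyl group, a carbonyl carbon with a trifluoromethyl group on it. C3 is a quaternary carbon, with N1, N8, the methine carbon and a methyl group as its neighbours. C7 has N9, C6, the methylene carbon and one hydrogen. Two bonds break, C3-N8 and N9-C7, and these are the two links of the nitrogen bridge to the rest of the molecule. No pair of atoms gains a bond that it lacks in the reactant; the other four changes are changes of bond order. N8-N9 rises to a triple bond, and the bridge leaves as dinitrogen. The organic product is a single six-membered ring. Within it C3-N1 rises to a double bond, C6-N1 drops to a single bond, and C7-C6 rises to a double bond. C3 keeps its methyl group and now has N1 as its sole nitrogen neighbour, while C7 keeps its hydrogen and bears no nitrogen. Both barriers count from the reactant at its lowest located minimum, at B3LYP-D3(BJ)/def2-SVP, with geometries and harmonic frequencies of that level, as an ideal gas at 298.15 K and 1 atm; in this class one molecule passes through the saddle point. From electronic to Gibbs free energy a barrier adds three changes: zero-point energy, thermal enthalpy, and entropy times minus the temperature. This reaction's barrier: 6.7 kcal/mol in electronic energy, 4.6 kcal/mol in free energy; the correction is -2.1 kcal/mol. By itself the entropy term is -0.6 kcal/mol: on one molecule's way to the saddle point, translation and nearly all rotation stay as they were. 214 reactions counted for the class: a median correction of -2.2 kcal/mol, four in five between -2.4 kcal/mol and -1.9 kcal/mol; here it lies inside that range. A margin of 0.3 kcal/mol around the electronic barrier less 2.2 kcal/mol took in at least four in five of these reactions: keep it for a further reaction. For this reaction the median correction gives 4.5 kcal/mol, the computed barrier 4.6 kcal/mol: a gap of 0.1 kcal/mol, inside the margin.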